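`C[C@@H:3](C1CCCC1)[C:1](=O)[CH:6]=[N+:2]=[N-:5]`

C3-C6 forms, and C3-C1 and C6-N2 break, in the reaction as drawn: `C[C@@H:3](C1CCCC1)[C:1](=O)[CH:6]=[N+:2]=[N-:5]>>C[C@@H:3](C1CCCC1)[CH:6]=[C:1]=O.[N:2]#[N:5]`. As drawn, from left to right, this step is a Wolff rearrangement. The starting material is a diazo ketone. Its carbonyl carbon C1 is joined to C3 on one side and to the diazo carbon C6 on the other. C6 bears one hydrogen and is double-bonded to N2, which carries the formal plus charge, and N2 is double-bonded to N5, which carries the formal minus charge. C3 is a stereocentre with one hydrogen, a methyl group and a cyclopentyl group, a five-membered carbon ring. C3 passes from C1 to the neighbouring carbon C6. N2 and N5 leave as a molecule of dinitrogen, `[N:2]#[N:5]`, with N2-N5 drawn as a triple bond. The organic product is the ketene `C[C@H:3]([CH:6]=[C:1]=O)C1CCCC1`: C1-C6 rises to a double bond, next to the carbon-oxygen double bond at C1, and C6 now carries C3 and one hydrogen. Every barrier is taken from the reactant at its lowest located minimum; every structure stays as optimised in the gas phase; a solvent model changes the energy alone; barriers are told in electronic energy, at B3LYP-D3(BJ)/def2-SVP. From a conductor-like polarizable continuum model of acetonitrile to the SMD (solvation model based on density) continuum model of acetonitrile this step's barrier goes from 41.5 kcal/mol to 41.8 kcal/mol, a shift of +0.3 kcal/mol with the change of model. In the class as counted, 110 steps, the median of the shifts is +0.6 kcal/mol, and +0.3 kcal/mol to +0.8 kcal/mol is the span of eight in ten; this step is one of the counted; it lies at the lower edge of that span. With a further step of the class in view, the barrier in the conductor-like model of acetonitrile plus 0.6 kcal/mol serves as the estimate of the one in the SMD model of acetonitrile; that estimate has a margin of 0.3 kcal/mol (so far does the span reach from its median); the margin tells how well the one model's barrier can stand in for the other's, nothing on either model's accuracy. This step's barrier by the rule is 41.5 kcal/mol plus 0.6 kcal/mol, which is 42.1 kcal/mol; in the SMD model of acetonitrile the calculation finds 41.8 kcal/mol, and that leaves 0.3 kcal/mol, inside the margin; the barrier in the conductor-like model of acetonitrile, left as it is, lies just as far from the value computed in the SMD model of acetonitrile, 0.3 kcal/mol. On the same geometries the more reliable ωB97M-V/def2-TZVP puts this step's gas-phase barrier 8.3 kcal/mol lower than B3LYP-D3(BJ)/def2-SVP does.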